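Start with the drawn structures. The amino member is `C/[CH:2]=[C:3](N)/[C:6](C)=[N:8]\N` and the hydroxy member is `C/[CH:2]=[C:3](N)/[C:6](C)=[N:8]\O`. In each, a four-atom chain runs C2, C3, C6, N8. C2 carries a methyl group and a hydrogen, C3 an amino group, C6 a methyl group. The one group that differs sits directly on N8, an atom that takes on a new bond: nitrogen in one case, oxygen in the other.

Written out for the amino member, the ring closure is `C[C:6](=[N:8]/N)/[C:3](N)=[CH:2]/C>>C[C:6]1=[C:3](N)[C@@H:2](C)[N:8]1N`. C2-N8 forms and a four-membered ring results. C3-C2 drops to a single bond, C6-C3 rises to a double bond, and C6-N8 drops to a single bond.

What would one expect of the swap on N8? The forecaster reasoned that N8 gives up its share of the double bond while it bonds to C2, and that a neighbouring nitrogen able to push electron density into N8 would support this. It thought that the oxygen of the hydroxy group would pull density away from N8 and would leave the ring nitrogen a poorer donor into the new double bond. The forecaster judged that any stabilising of the starting material by the amino group should count for little. The forecaster expected the amino member to have the lower barrier, by a moderate margin.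

Before any energy, the convention: energies are given in electronic energy at ωB97M-V/def2-TZVP//B3LYP-D3(BJ)/def2-SVP in the gas phase, unless something else is named, and a barrier is counted from the minimum at the reactant end of the path. On the order of the two barriers, the blind forecast that the amino member would have the lower barrier does not hold: the barrier in electronic energy above the minimum at the reactant end of the path at ωB97M-V/def2-TZVP//B3LYP-D3(BJ)/def2-SVP in the gas phase for the hydroxy member, 59.7 kcal/mol, is lower than that for the amino member, 63.7 kcal/mol. The barrier in electronic energy above the minimum at the reactant end of the path at ωB97M-V/def2-TZVP//B3LYP-D3(BJ)/def2-SVP in the gas phase of the hydroxy member lies 4.0 kcal/mol below that of the amino member. The blind forecast of 2.0 kcal/mol for the gap by which the amino member would lie below the other, both barriers taken in electronic energy above the minimum at the reactant end of the path at ωB97M-V/def2-TZVP//B3LYP-D3(BJ)/def2-SVP in the gas phase, came out 6.0 kcal/mol too large.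

Now the saddle points, where the reacting atoms form a ring of four atoms. The bond to ask about is the one that N8 makes. For its length, C2-N8 at the transition state of the amino member, 2.22 Å, and that bond at the transition state of the hydroxy member, 2.20 Å, are about the same. On the position along the path, the transition state is central in both members. As for where the step ends, the reaction energy in electronic energy between the minima at the two ends of the path at ωB97M-V/def2-TZVP//B3LYP-D3(BJ)/def2-SVP in the gas phase for the amino member, 19.3 kcal/mol, is higher than that for the hydroxy member, 16.8 kcal/mol.

The geometry's own method offers a second look at each climb. The amino member shows a 61.2 kcal/mol barrier in electronic energy above the minimum at the reactant end of the path at B3LYP-D3(BJ)/def2-SVP in the gas phase for the amino member. The hydroxy member has a 57.4 kcal/mol barrier in electronic energy above the minimum at the reactant end of the path at B3LYP-D3(BJ)/def2-SVP in the gas phase for the hydroxy member.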